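`C[C:7]1(C)[N:3]=[N:8][C:1](SC(F)(F)F)(SC(F)(F)F)[O:9]1`

Student: What exactly is meant by the barrier for this ring losing its nitrogen, and how high is it?

Tutor: Start with the drawing. The reactant is a five-membered ring. C1 carries two sulfur atoms, each bearing a trifluoromethyl group, and C7 carries two methyl groups. O9 links C1 to C7, and N8 and N3 form the double-bonded bridge on the other side. The reaction as drawn is `C[C:7]1(C)[N:3]=[N:8][C:1](SC(F)(F)F)(SC(F)(F)F)[O:9]1>>C[C-:7](C)[O+:9]=[C:1](SC(F)(F)F)SC(F)(F)F.[N:3]#[N:8]`.

As drawn, from left to right, this step is a loss of dinitrogen from a 2,5-dihydro-1,3,4-oxadiazole to a short-lived carbonyl ylide.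

C1-N8 and N3-C7 break, N8 and N3 leave as dinitrogen, and C1, O9 and C7 stay behind as a three-atom chain.

Now take what a blind forecast expected from these structures. The forecaster reasoned that the two carbon-nitrogen bonds would have to be largely broken before the triple bond of dinitrogen and the delocalization of the ylide were gained. It thought the sulfur atoms on C1 would keep the barrier from being higher. The forecaster expected forming dinitrogen and opening the ring to count strongly in favour of the step. It also expected a high-energy ylide with a dimethyl end poorly suited to carry negative charge. It concluded that these effects would roughly cancel and that the step would end slightly downhill.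

One saddle point can carry several numbers, each with its own zero and level, so we fix a convention: energies are given in electronic energy at ωB97M-V/def2-TZVP//B3LYP-D3(BJ)/def2-SVP in the gas phase, unless something else is named, and a barrier is counted from the reactant at its lowest located minimum. For this ring the calculation arrives at a barrier in electronic energy above the reactant at its lowest located minimum at ωB97M-V/def2-TZVP//B3LYP-D3(BJ)/def2-SVP in the gas phase that comes to 27.0 kcal/mol. The blind forecast of 33.0 kcal/mol for the barrier in electronic energy above the reactant at its lowest located minimum at ωB97M-V/def2-TZVP//B3LYP-D3(BJ)/def2-SVP in the gas phase came out 6.0 kcal/mol too high.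

The path has its own starting point as well. Measured there, the calculation has a barrier in electronic energy above the minimum at the reactant end of the path at ωB97M-V/def2-TZVP//B3LYP-D3(BJ)/def2-SVP in the gas phase that comes to 27.1 kcal/mol.

Next, keep the geometries and change the method. On the geometries optimised at B3LYP-D3(BJ)/def2-SVP, the saddle point's and those of the minima on both sides, the barrier in electronic energy above the reactant at its lowest located minimum in the gas phase comes to 20.7 kcal/mol at B3LYP-D3(BJ)/def2-SVP, 22.2 kcal/mol at B3LYP/6-31G(d), 24.2 kcal/mol at PBE0-D3(BJ)/def2-TZVP, 26.4 kcal/mol at ωB97X-D/def2-TZVP and 27.0 kcal/mol at ωB97M-V/def2-TZVP. Each step can be read against the level of the geometries. Going from B3LYP-D3(BJ)/def2-SVP to B3LYP/6-31G(d)//B3LYP-D3(BJ)/def2-SVP, in electronic energy in the gas phase, raises the barrier, counted from the reactant at its lowest located minimum, by 1.5 kcal/mol. The second comparison runs the same way: going from B3LYP-D3(BJ)/def2-SVP to PBE0-D3(BJ)/def2-TZVP//B3LYP-D3(BJ)/def2-SVP, in electronic energy in the gas phase, raises the barrier, counted from the reactant at its lowest located minimum, by 3.5 kcal/mol. In the third, going from B3LYP-D3(BJ)/def2-SVP to ωB97X-D/def2-TZVP//B3LYP-D3(BJ)/def2-SVP, in electronic energy in the gas phase, raises the barrier, counted from the reactant at its lowest located minimum, by 5.7 kcal/mol.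

Last comes the surrounding medium. Going from the gas phase to a conductor-like polarizable continuum model of acetonitrile at B3LYP-D3(BJ)/def2-SVP, in electronic energy, moves the barrier, counted from the reactant at its lowest located minimum, by 0.4 kcal/mol, which counts as about the same, and going from the gas phase to the SMD (solvation model based on density) continuum model of acetonitrile at B3LYP-D3(BJ)/def2-SVP, in electronic energy, moves the barrier, counted from the reactant at its lowest located minimum, by 0.6 kcal/mol, which counts as about the same. The other solvent gives its own pair: going from the gas phase to a conductor-like polarizable continuum model of toluene at B3LYP-D3(BJ)/def2-SVP, in electronic energy, moves the barrier, counted from the reactant at its lowest located minimum, by 0.3 kcal/mol, which counts as about the same, and going from the gas phase to the SMD (solvation model based on density) continuum model of toluene at B3LYP-D3(BJ)/def2-SVP, in electronic energy, moves the barrier, counted from the reactant at its lowest located minimum, by 0.3 kcal/mol, which counts as about the same.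

That leaves where the step leads. The path ends with a reaction energy of 10.0 kcal/mol in electronic energy between the minima at the two ends of the path at ωB97M-V/def2-TZVP//B3LYP-D3(BJ)/def2-SVP in the gas phase. The same path also shows a reaction energy of 7.0 kcal/mol in electronic energy between the minima at the two ends of the path at B3LYP-D3(BJ)/def2-SVP in the gas phase. The calculation reports a reaction energy of 12.3 kcal/mol in electronic energy between the separate, relaxed molecules of the two sides at ωB97M-V/def2-TZVP//B3LYP-D3(BJ)/def2-SVP in the gas phase. The blind forecast of -4.0 kcal/mol for the reaction energy in electronic energy between the separate, relaxed molecules of the two sides at ωB97M-V/def2-TZVP//B3LYP-D3(BJ)/def2-SVP in the gas phase came out 16.3 kcal/mol too low.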